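`[BH3-:9][NH3+:7].Fc1ccccc1C[CH:3]=[O:5]`

H7-O5 and H9-C3 are the new bonds to be made. H7-N7 and B9-H9 are the bonds that break. You can find their atoms in `[BH3-:9][NH3+:7].Fc1ccccc1C[CH:3]=[O:5]>>[BH2:9][NH2:7].Fc1ccccc1C[CH2:3][OH:5]`. The step drawn here, read from left to right, is a transfer of two hydrogens from an amine borane to a carbonyl group.

What does the first molecule look like? It is `[BH3-:9][NH3+:7]`: boron B9 and nitrogen N7 are joined by a single bond, B9 carries three hydrogens, H9 among them, and N7 carries three hydrogens, H7 among them. As drawn, B9 bears a formal negative charge and N7 a formal positive charge. And the second molecule? That is `[O:5]=[CH:3]Cc1ccccc1F`, with the carbonyl group at the end of its chain: C3 is double-bonded to O5 and carries one hydrogen and a methylene group. This methylene group links C3 to a six-membered benzene ring, and a fluorine stands on the ring carbon next to the one bearing the methylene group.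

Where does each hydrogen go? H7 passes from N7 to O5: H7-N7 breaks and H7-O5 forms. H9 passes from B9 to C3: B9-H9 breaks and H9-C3 forms. Meanwhile C3-O5 drops to a single bond.

What stands on the right? B9 and N7 remain bonded to each other in `[BH2:9][NH2:7]`, with two hydrogens on each and no formal charges as drawn. The other product is the alcohol `[OH:5][CH2:3]Cc1ccccc1F`: O5 now bears the former H7, and C3 now bears the former H9 as its second hydrogen.

Geometries from B3LYP-D3(BJ)/def2-SVP; on them electronic energies in the gas phase, barriers from the complex of the two partners. Counted from the separated molecules this step's barrier at B3LYP-D3(BJ)/def2-SVP is negative, -2.1 kcal/mol: the two first bind to a complex 12.2 kcal/mol below them, and the saddle point still lies below where they started; so the barriers here count from that complex. Keep basis-set superposition in mind: with a double-zeta basis, partners that sit close use each other's basis functions, so the complex and the saddle point both come out a few kcal/mol too low relative to the separated molecules. The barrier of this step: 10.1 kcal/mol at B3LYP-D3(BJ)/def2-SVP; 13.3 kcal/mol at ωB97M-V/def2-TZVP; the move, +3.2 kcal/mol. That move has a median of +3.4 kcal/mol in its class (155 steps computed alike) and runs from +2.4 kcal/mol to +4.3 kcal/mol in eight of ten: this step lies inside that span. For a next step of this class computed alike: add the class's median to the barrier at B3LYP-D3(BJ)/def2-SVP and allow for 1.0 kcal/mol: in eight of ten or more of these steps the sum lay that near the barrier at ωB97M-V/def2-TZVP. On this step itself 10.1 kcal/mol with the median added gives 13.5 kcal/mol, 0.2 kcal/mol from the 13.3 kcal/mol at ωB97M-V/def2-TZVP: within that allowance; with nothing added the two barriers lie 3.2 kcal/mol apart; this step is one of the 155 steps counted.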